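Which bonds have to be made and which have to be broken between the labelled atoms of `COc1ccccc1[C-:9]([CH:6]=[CH2:5])[N+:8](C)=[CH2:7]>>COc1ccccc1[C:9]1=[CH:6][CH2:5][CH2:7][N:8]1C`, at C7-C5, N8-C7, C6-C5 and C9-C6?

The step drawn here, read from left to right, is a 1,5-electrocyclisation of a C-vinyl azomethine ylide.

C7-C5 is the new bond: it forms between the methylene carbon C7 on nitrogen and the methylene end C5 of the vinyl group. N8-C7 drops to a single bond, and C6-C5 drops to a single bond. C9-C6 rises to a double bond. No link between two atoms is gone outright on the product side.

The reactant carries two formal charges on neighbouring atoms, plus on N8 and minus on C9. N8 also bears a methyl group, and C9 bears a phenyl ring with a methoxy group in the ortho position. C6 has one hydrogen, while C5 and C7 have two each.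

The product is a neutral molecule with a five-membered ring that holds one nitrogen atom. In it, N8 has single bonds to C7, to C9 and to its methyl group. C9 bears the same methoxy-substituted phenyl ring, and C5 and C7 stand side by side as ring methylene carbons.

By reaction energy is meant the difference between the reactant and the product, each at its lowest located minimum; all energies are electronic energies in the gas phase; the geometries come from B3LYP-D3(BJ)/def2-SVP and stay the same at both levels.

This step's reaction energy is -40.6 kcal/mol at M06-2X/def2-TZVP and -44.4 kcal/mol at ωB97M-V/def2-TZVP: the reaction energy shifts by -3.8 kcal/mol.

Over 124 counted steps of this class, the shift has its median at -3.5 kcal/mol; -4.4 kcal/mol to -2.1 kcal/mol holds eight of ten; this step is among those counted and lies inside that span.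

For a further step in this class, take 3.5 kcal/mol off the value at M06-2X/def2-TZVP, and the result estimates its reaction energy at ωB97M-V/def2-TZVP, with a margin of 1.4 kcal/mol (how far the span above reaches from its median); the margin is on the shift between the two levels alone, not on how accurate either level is.

Worked on this step, -40.6 kcal/mol less 3.5 kcal/mol makes -44.1 kcal/mol, against -44.4 kcal/mol at ωB97M-V/def2-TZVP; 0.3 kcal/mol apart, inside the margin.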